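`COC/[C:7]([C:3](C)=[O:4])=[C:8](\C)[CH3:6]`

Notes to self: read the drawing before anything else. O4 is the carbonyl oxygen on C3, and C3 also bears a methyl group and is joined to C7. C7 bears the methoxymethyl group and is double-bonded to C8. C8 bears two methyl groups, and one of these is C6, with H6 on it. The step as drawn: `COC/[C:7]([C:3](C)=[O:4])=[C:8](\C)[CH3:6]>>COC/[C:7](=[C:3](\C)[OH:4])[C:8](C)=[CH2:6]`. As drawn, from left to right, this step is a [1,5] sigmatropic shift of hydrogen from a methyl group, cis to the carbonyl group, to the oxygen of an enone or enal, giving a dienol.

Reading the two sides: H6-O4 forms and H6-C6 breaks. C6-C8 rises to a double bond, and so does C7-C3. C8-C7 drops to a single bond, and C3-O4 drops to a single bond.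

The forecaster mistook C6, which is allylic, for an unactivated methyl carbon, and reasoned that breaking a carbon-hydrogen bond there would be costly. It judged that the carbonyl oxygen would be a modest acceptor. The dienol should be less stable than the ketone, so the step should be uphill. A cyclic shift of this type should be symmetry-allowed, and that should keep the barrier from being prohibitive. The forecaster concluded that these costs would set the barrier. The forecaster argued that an uphill step should have a late transition state. It reasoned that H6 would stand nearer O4 than C6 there, and that H6-C6 would change before H6-O4 along the path. The forecaster pictured a single continuous motion, so the path should run in one stage.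

Now the path, point by point. Unless something else is named, barriers are counted from the minimum at the reactant end of the path and given in electronic energy, in the gas phase, at B3LYP-D3(BJ)/def2-SVP. Bond orders are Wiberg bond orders in the IAO basis. The atoms to watch are H6, C6 and O4. At 26% of the stretch of the path in which the bonds change, the electronic energy at B3LYP-D3(BJ)/def2-SVP in the gas phase is 17.8 kcal/mol above the minimum at the reactant end of the path, with H6-O4 at 1.54 Å (bond order 0.14), H6-C6 at 1.14 Å (0.75).

Where does the transition state lie? At 44% of that stretch the energy is 26.4 kcal/mol, with H6-O4 at 1.24 Å (bond order 0.42), H6-C6 at 1.39 Å (0.43). The blind forecast that the transition state would be late does not hold: judged by how far the bond changes have come at the transition state, 54% on average (under 40% early, over 60% late), the transition state is central; the per cent of the stretch says where it lies on the way, which is another measure.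

Do H6-C6 and H6-O4 change together or one after the other? The blind forecast that H6-C6 would change before H6-O4 along the path stays open: the calculation does not settle it. H6-C6 is half changed at 41% of the stretch of the path in which the bonds change, and H6-O4 is half changed at 43% of that stretch.

Now the height of the climb. The calculation gives a barrier of 29.7 kcal/mol above the minimum at the reactant end of the path, in electronic energy at ωB97M-V/def2-TZVP//B3LYP-D3(BJ)/def2-SVP in the gas phase. Beside it stands a barrier of 26.4 kcal/mol above the minimum at the reactant end of the path, in electronic energy at B3LYP-D3(BJ)/def2-SVP in the gas phase. The blind forecast of 38.0 kcal/mol for the barrier in electronic energy above the minimum at the reactant end of the path at B3LYP-D3(BJ)/def2-SVP in the gas phase turned out 11.6 kcal/mol too high.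

The blind forecast that the path would run in one stage holds: the path runs in one stage.

Further on, the bonds to read are still H6-O4 and H6-C6. At 96% of the stretch of the path in which the bonds change, the electronic energy at B3LYP-D3(BJ)/def2-SVP in the gas phase is 14.9 kcal/mol above the minimum at the reactant end of the path, with H6-O4 at 0.98 Å (bond order 0.76), H6-C6 at 1.87 Å (0.07). Then the path goes on beyond the point at 96% of that stretch: the energy there is still 3.8 kcal/mol above the minimum at the product end of the path. The whole step carries an 11.1 kcal/mol reaction energy between the minima at the two ends of the path, in electronic energy at B3LYP-D3(BJ)/def2-SVP in the gas phase.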